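Let us put the step on the board: `O=C1CC[N+:3](=[CH2:5])[N-:6]1.CC(=O)OC[C:1]#[C:7]C>>CC(=O)OC[C:1]1=[C:7](C)[CH2:5][N:3]2CCC(=O)[N:6]21`. On the left, C5 is a methylene end on the positively charged N3. N6 carries the negative charge and sits next to the ring carbonyl, and N3 and N6 are bonded to each other in a five-membered ring. On the alkyne, C7 bears a methyl group and C1 bears an acetoxymethyl group. C5-C7 and N6-C1 are the two bonds that must form, C5-N3 drops to a single bond, and C7-C1 drops to a double bond.

As drawn, from left to right, this step is a 1,3-dipolar cycloaddition of an azomethine imine to an alkyne.

From these structures the forecaster reasoned that the alkyne would be only weakly activated. The forecaster expected neither the methyl group nor the ester one carbon away from the triple bond to narrow the frontier orbital gap much. Substituents on both alkyne carbons should also add to the cost of approach. The forecaster expected a barrier above what a terminal or electron-poor alkyne would give. For the overall energy, the forecaster reasoned that pi bonds would be traded for two new sigma bonds. It reasoned that the charge separation of the dipole would be quenched and that the new five-membered ring would bring no penalty. It expected an alkyne to release considerably more here than an alkene would.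

To fix terms, here the level is ωB97M-V/def2-TZVP//B3LYP-D3(BJ)/def2-SVP in the gas phase, energies are told in electronic energy and a barrier is measured from the separated molecules, save where something else is named. The calculation gives a barrier that comes to 7.8 kcal/mol above the separated molecules, in electronic energy at ωB97M-V/def2-TZVP//B3LYP-D3(BJ)/def2-SVP in the gas phase. The blind forecast of 21.0 kcal/mol for the barrier in electronic energy above the separated molecules at ωB97M-V/def2-TZVP//B3LYP-D3(BJ)/def2-SVP in the gas phase came out 13.2 kcal/mol too high.

Now we walk through the kinds of energy. Zero-point energy brings a barrier that comes to 9.5 kcal/mol above the separated molecules, in electronic energy with zero-point energy at ωB97M-V/def2-TZVP//B3LYP-D3(BJ)/def2-SVP in the gas phase. With enthalpy we write a barrier that comes to 8.7 kcal/mol above the separated molecules, in enthalpy at ωB97M-V/def2-TZVP//B3LYP-D3(BJ)/def2-SVP in the gas phase. Moving to free energy, the board shows a barrier that comes to 25.0 kcal/mol above the separated molecules, in free energy (harmonic, 1 atm) at ωB97M-V/def2-TZVP//B3LYP-D3(BJ)/def2-SVP in the gas phase. Treating the low modes after Grimme, we have a barrier that comes to 24.4 kcal/mol above the separated molecules, in free energy (low modes after Grimme, 1 atm) at ωB97M-V/def2-TZVP//B3LYP-D3(BJ)/def2-SVP in the gas phase. A standard state is the reference concentration at which each dissolved species is counted in a free energy. Changing the standard state, we reach a barrier that comes to 23.1 kcal/mol above the separated molecules, in free energy (harmonic, 1 M) at ωB97M-V/def2-TZVP//B3LYP-D3(BJ)/def2-SVP in the gas phase. The low-mode treatment then carries a barrier that comes to 22.5 kcal/mol above the separated molecules, in free energy (low modes after Grimme, 1 M) at ωB97M-V/def2-TZVP//B3LYP-D3(BJ)/def2-SVP in the gas phase.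

From where do we count? Another starting point brings a barrier that comes to 18.2 kcal/mol above the complex of the two partners, in electronic energy at ωB97M-V/def2-TZVP//B3LYP-D3(BJ)/def2-SVP in the gas phase. The same zero carries a barrier that comes to 22.1 kcal/mol above the complex of the two partners, in free energy (harmonic, 1 M) at ωB97M-V/def2-TZVP//B3LYP-D3(BJ)/def2-SVP in the gas phase.

Where does the step lead? The path ends with a reaction energy that comes to -48.0 kcal/mol between the minima at the two ends of the path, in electronic energy at ωB97M-V/def2-TZVP//B3LYP-D3(BJ)/def2-SVP in the gas phase. We also note a reaction energy that comes to -48.4 kcal/mol between the minima at the two ends of the path, in electronic energy at B3LYP-D3(BJ)/def2-SVP in the gas phase. The two sides show a reaction energy that comes to -60.4 kcal/mol between the separate, relaxed molecules of the two sides, in electronic energy at ωB97M-V/def2-TZVP//B3LYP-D3(BJ)/def2-SVP in the gas phase. The blind forecast of -48.0 kcal/mol for the reaction energy in electronic energy between the separate, relaxed molecules of the two sides at ωB97M-V/def2-TZVP//B3LYP-D3(BJ)/def2-SVP in the gas phase came out 12.4 kcal/mol too high.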